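`O=c1o[cH:4][cH:5][cH:2][c:1]1F.CC(C)(C)[C:7]#[CH:6]>>CC(C)(C)[C:7]1=[CH:6][C@@H:4]2OC(=O)[C@@:1]1(F)[CH:2]=[CH:5]2`

`O=c1o[cH:4][cH:5][cH:2][c:1]1F.COB(OC)[C:7]#[CH:6]>>COB(OC)[C:7]1=[CH:6][C@@H:4]2OC(=O)[C@@:1]1(F)[CH:2]=[CH:5]2`

Read from left to right, both reactions drawn here are of one class: each is a Diels-Alder reaction of a 2-pyrone with an alkyne.

Same in both: the pyrone, a six-membered ring made of one ring oxygen, one carbonyl carbon and four further carbons. Fluorine sits on C1, right beside the carbonyl carbon. Going round the ring from C1, the carbons run C2, C5, C4, and C4 is bonded to the ring oxygen. C2, C5 and C4 each carry a hydrogen. C1, C2, C5 and C4 are the diene, with C1 and C4 as its ends.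

The other partner in each case is a terminal alkyne: C6 carries hydrogen and C7 carries the group.

Two bonds form, the same two in both members: C1-C7 and C4-C6. Nothing breaks as drawn. C7-C6 drops to a double bond, C2-C5 rises to a double bond, and C1-C2 and C5-C4 each drop to a single bond.

The one change is the group on C7. The tert-butyl member has a tert-butyl group there, attached through its quaternary carbon. The dimethoxyboryl member has a boron bearing two methoxy groups, attached through the boron. Either way the group stands directly on a reacting atom. C7 is one end of the new C1-C7 bond.

Each product is a bicycle with C1 and C4 as bridgeheads, joined by three bridges: C7-C6, C2-C5, and the carbonyl carbon with the ring oxygen. Fluorine stays on C1.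

Which barrier is the lower is said only for gaps over 1.0 kcal/mol; the geometries come from B3LYP-D3(BJ)/def2-SVP for both levels; all barriers here are electronic energies in the gas phase; a barrier means, for both members, the height above the separated molecules.

The tert-butyl member's barrier stands at 22.5 kcal/mol and the dimethoxyboryl member's at 18.6 kcal/mol at M06-2X/def2-TZVP; between the two lies a gap of 3.9 kcal/mol, the dimethoxyboryl member being the lower.

At ωB97M-V/def2-TZVP one finds a barrier of 22.1 kcal/mol for the tert-butyl member and of 18.2 kcal/mol for the dimethoxyboryl member; the gap is 3.9 kcal/mol, and the lower barrier is the dimethoxyboryl member's.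

The change from M06-2X/def2-TZVP to ωB97M-V/def2-TZVP moves the tert-butyl member's barrier by -0.4 kcal/mol and the dimethoxyboryl member's by -0.4 kcal/mol; the gap, the dimethoxyboryl member's barrier less the tert-butyl member's, stays at -3.9 kcal/mol: no move, to the tenth.

Among 533 counted pairs that 315 reactions of the class form, by size, the median move is 0.5 kcal/mol for a barrier and 0.3 kcal/mol for a gap, and eight gaps of ten move by 0.6 kcal/mol or less; counted over the 319 pairs whose gap is called at M06-2X/def2-TZVP: the same order at ωB97M-V/def2-TZVP in 273, the other order in none, too close to call in 46; this pair is among those counted.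

With a further pair of the class in view, what the gap is at M06-2X/def2-TZVP serves as the estimate at ωB97M-V/def2-TZVP, and 0.6 kcal/mol is what eight of ten keep within; a barrier by itself moves by 0.5 kcal/mol in the median, more than a gap (0.3 kcal/mol) but less than twice as far; these numbers are on the change of level alone, not on how true either level is.

Here the gap moves by 0.0 kcal/mol and so lies within the 0.6 kcal/mol that eight of ten keep; the pair's order holds: the dimethoxyboryl member has the lower barrier at M06-2X/def2-TZVP and at ωB97M-V/def2-TZVP.

How often such an estimate holds was counted on some computed cases of the class; for further cases it may hold less often.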